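Start with the groups at the reacting atoms, read straight off the drawing: `O=C1CC[N+:8](=[CH2:1])[N-:2]1.c1coc([C:6]#[CH:7])c1>>O=C1CC[N:8]2[CH2:1][C:6](c3ccco3)=[CH:7][N:2]12`. The step drawn here, read from left to right, is a 1,3-dipolar cycloaddition of an azomethine imine to an alkyne. The left-hand molecule, `[CH2:1]=[N+:8]1CCC(=O)[N-:2]1`, is a five-membered ring of two adjacent nitrogens, two methylene groups and a carbonyl group. N8 carries the formal plus charge and an exocyclic double bond to C1, a methylene end with two hydrogens. N2 carries the formal minus charge and is bonded to N8 and to the carbonyl carbon. The other molecule, `[CH:7]#[C:6]c1ccco1`, is a terminal alkyne: C7 bears one hydrogen, and C6 bears a furan ring, attached through the ring carbon next to the furan oxygen. Two bonds form: C1-C6 joins the methylene end to the furan-bearing carbon, and N2-C7 joins the negatively charged nitrogen to the terminal carbon. C1-N8 drops to a single bond, and the triple bond C6-C7 becomes a double bond. New in the product, `O=C1CC[N:8]2[CH2:1][C:6](c3ccco3)=[CH:7][N:2]12`, is a second five-membered ring, which shares the nitrogen-nitrogen bond with the original ring. Both formal charges are gone. C1 now bears N8 and C6, C6 bears the furan ring and a double bond to C7, and C7 bears one hydrogen and N2. The two barriers told here count from the separated molecules; in this class two molecules meet at the saddle point; all at B3LYP-D3(BJ)/def2-SVP, geometries and harmonic frequencies too, as ideal gases at 298.15 K and 1 atm each. The Gibbs free energy of activation is the electronic barrier plus the changes in zero-point energy and thermal enthalpy, plus the entropy term, which is minus the temperature times the change in entropy. In free energy the barrier of this step reads 17.6 kcal/mol, in electronic energy 3.1 kcal/mol: they differ by the correction, +14.5 kcal/mol. Taken alone the entropy term amounts to +13.8 kcal/mol; joining two freely moving molecules into one unit at the saddle point trades translation and rotation for vibration. The corrections of 392 counted steps of the class have a median of +13.9 kcal/mol; four fifths lie from +12.7 kcal/mol to +15.4 kcal/mol; the step told here lies inside that range. To estimate a further step of this class, add 13.9 kcal/mol to its electronic barrier and expect to be within 1.5 kcal/mol, as for at least four in five counted steps. The rule's answer for this step is 17.0 kcal/mol, the calculated barrier 17.6 kcal/mol; they part by 0.6 kcal/mol: inside the margin.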